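Which bonds are made and broken at the labelled atoms of `C/[N:6]=[N+:5](\C)[N-:1]C(=O)CC#N.Cl[C:7]#[CH:8]>>C[N:6]1[N:5](C)[N:1](C(=O)CC#N)[C:7](Cl)=[CH:8]1`, and how does this step stand in its class?

As drawn, from left to right, this step is a 1,3-dipolar cycloaddition of an azimine to an alkyne.

Two bonds form, N6-C8 and N1-C7, and none between the labelled atoms breaks outright. N6-C8 ties the methyl-bearing end of the azimine to the hydrogen-bearing carbon of the alkyne, and N1-C7 ties the acyl-bearing end to the chlorine-bearing carbon. N6-N5 drops to a single bond. C8-C7, a triple bond in the alkyne, is a double bond in the product.

The azimine is a chain of three nitrogens with N5 in the middle. It carries a positive formal charge on N5 and a negative one on N1. N6 and N5 each bear a methyl group. N1 bears a cyanoacetyl group: a carbonyl carbon whose other neighbour is a methylene carbon holding the cyano group. The alkyne is chloroethyne, with chlorine on C7 and hydrogen on C8. The product is a single molecule with a five-membered ring of three nitrogens and two carbons, and it has no formal charge on any atom.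

The energies are electronic, in the gas phase; reaction energies are differences between the separate, relaxed molecules of the two sides; both levels are run on one set of geometries, from B3LYP-D3(BJ)/def2-SVP. From B3LYP/def2-SVP to B3LYP-D3(BJ)/def2-SVP this step's reaction energy goes from -57.0 kcal/mol to -63.4 kcal/mol: the reaction energy shifts by -6.4 kcal/mol. In this class, with 413 steps counted, the same change of level shifts the reaction energy by -8.1 kcal/mol in the median, by -9.8 kcal/mol to -6.8 kcal/mol in eight of ten; this step, one of those counted, lies over that span. For a further step in this class, the estimate of the reaction energy at B3LYP-D3(BJ)/def2-SVP is the value at B3LYP/def2-SVP less 8.1 kcal/mol, allowing 1.7 kcal/mol, as far as that span reaches from the median; the margin is on the shift between the two levels alone, not on how accurate either level is. Worked on this step, -57.0 kcal/mol less 8.1 kcal/mol makes -65.1 kcal/mol; the calculation at B3LYP-D3(BJ)/def2-SVP has -63.4 kcal/mol; the two values lie 1.7 kcal/mol apart, inside the margin; since the margin is the span's longer side, a step beyond the end nearer the median can still lie inside it.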